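Which bonds have to be made and broken in `C[C@@H:9]([CH3:7])[Se@@:3](c1ccc(F)cc1)=[O:2]>>C[CH:9]=[CH2:7].Fc1ccc([Se:3][OH:2])cc1`? H7-O2 forms, and it is the one new bond, between the hydrogen H7 and the oxygen O2. H7-C7 breaks, and C9-Se3 breaks as well. C7-C9 rises to a double bond, and Se3-O2 drops to a single bond. That makes one bond formed, two bonds broken and two bonds whose order changes, all in the same step.

As drawn, from left to right, this step is a selenoxide syn elimination.

What are the molecules on each side? On the left stands one molecule, the selenoxide `CC(C)[Se@](=O)c1ccc(F)cc1`. On the right stand two: propene, `C=CC`, and the selenium compound `O[Se]c1ccc(F)cc1`, which carries a hydroxyl group on its selenium atom.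

What does the selenium atom bear in the reactant? As drawn, Se3 is bonded to three groups. O2 is attached to it by a double bond, C9 links it to the alkyl group, and a ring carbon of a para-fluorophenyl group links it to the aromatic ring. The fluorine stands on the ring carbon opposite the one bonded to Se3, and it carries no label.

What stands on the two carbon atoms? C9 is the central carbon of an isopropyl group. It bears Se3, one hydrogen, C7 and a methyl group without a label. C7 is a methyl carbon with three hydrogens, one of which is H7. The two methyl groups of the isopropyl group are alike as drawn, and the labels mark C7 as the one that gives up H7. C7 bears no group apart from its hydrogens and C9.

How are the reacting atoms linked to each other? In the reactant they form one unbroken chain: H7 is bonded to C7, C7 to C9, C9 to Se3 and Se3 to O2. H7 therefore passes from one end of this chain to the other.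

What has become of these atoms in the products? In propene, C9 is the inner alkene carbon and still bears its hydrogen and the methyl group, while C7 is the methylene end with two hydrogens. In the other product, Se3 bears O2 by a single bond and still bears the para-fluorophenyl group, and O2 bears the former H7.

Counted from the minimum at the reactant end of the path, the energies are electronic, at B3LYP-D3(BJ)/def2-SVP in the gas phase; how far a bond has come is measured by the share made of its change in Wiberg bond order from end to end of the path. 17.7 kcal/mol up to the saddle point, -3.8 kcal/mol from end to end of the path. At the saddle point H7-O2 measures 1.33 Å (bond order 0.37), H7-C7 measures 1.30 Å (bond order 0.52) and C9-Se3 measures 2.55 Å (bond order 0.40). On the mean the three forming and breaking bonds have come 48% of their way at the saddle point; the 35 steps of its class computed alike show a median of 46%, eight of ten between 44% and 48%: this step lies at the upper edge of that span, within a point of its end. Halved at the median of their reaction energies, -6.7 kcal/mol, these steps show a median of 46% at the saddle points of the more downhill half and of 47% in the other half: within a point of each other: in this class the two halves do not part; this step is of the less downhill half. Its class beside two others computed alike, in the order of their median reaction energies; each gives that median and the median of how far the bonds have come at the saddle points: 1,474 steps of the kind a 1,3-dipolar cycloaddition of a nitrile oxide to an alkene: -34.6 kcal/mol, 26%; this step's own class, 35 steps: -6.7 kcal/mol, 46%; 70 steps of the kind a 1,5-electrocyclisation of a vinyldiazo compound to a 3H-pyrazole: -2.4 kcal/mol, 41%. Within 2 points of the median of this step's class: there lie eight of ten or more of its steps, and so much a next step of the class has to allow for. B3LYP-D3(BJ)/def2-SVP puts this step's barrier too low: on the same geometries ωB97M-V/def2-TZVP gives 26.1 kcal/mol. At ωB97M-V/def2-TZVP the median reaction energy for this step's class would be about -4 kcal/mol in place of -6.7 kcal/mol. At ωB97M-V/def2-TZVP the median reaction energy for the 1,3-dipolar cycloaddition of a nitrile oxide to an alkene would be about -45 kcal/mol in place of -34.6 kcal/mol. At ωB97M-V/def2-TZVP the median reaction energy for the 1,5-electrocyclisation of a vinyldiazo compound to a 3H-pyrazole would be about -9 kcal/mol in place of -2.4 kcal/mol.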